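`[c:1]1(-[c:4]2[n:2]n(c[c:7]2CNCCN2CCN(CC2)C)Cc2ccc(cc2)F)[c:6](ccc[cH:5]1)[CH3:3]` is case A. Begin at the methyl group on the piperazine ring, whose far nitrogen carries an ethylene chain. That chain ends at a secondary amine, and one further carbon leads into a pyrazole ring. The ring's outer nitrogen holds a benzyl group with fluorine at the para position of its benzene ring. The pyrazole ring joins a second benzene ring through C1-C4, the moving part. Of the four atoms beside the axis of case A, C5 bears a hydrogen, C6 bears a methyl group, N2 is bare and C7 bears a methylene carbon. The step, each time, is a biaryl-type turn through the plane. Going through the plane brings C6 of case A past N2 and C5 past C7. OrbMol v2 (a neural network potential) produced both energies and geometries.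

`[c:10]1(-[c:13]2nn[n:12]([CH2:8]C(Nc3ccc(cn3)-c3ccccc3)=O)[c:9]2-[c:15]2[cH:14]ccc[c:11]2[CH3:16])ccncc1` is case B. Begin at the terminal phenyl ring, which sits on a pyridine ring. An amide nitrogen on that pyridine ring leads to a carbonyl carbon, and one further carbon leads into a triazole ring. C9 of the triazole ring joins a benzene ring at C15, and C15-C9 is the moving part. Around C15-C9 of case B, C14 bears a hydrogen, C11 bears a methyl group, N12 bears a methylene carbon and C13 bears an aryl ring, and C10 belongs to a pyridine ring. Going through the plane brings C11 of case B past N12 and C14 past C13.

`c1c(cccc1)-c1[c:22](-[c:25]2ccccc2)[c:18]([c:17]([nH]1)[CH3:21])-[c:23]1[cH:19]cnc2[n:24]1ncc2C#N` is case C. Begin at the nitrile on the five-membered half of a fused bicycle, then cross the ring fusion into the six-membered half to reach C23. This atom joins C18 of a pyrrole ring, and C18-C23 is the moving part. The pyrrole ring also has a phenyl group on the carbon beside its nitrogen. Around C18-C23 of case C, N24 belongs to a fused ring, C19 bears a hydrogen, C17 bears a methyl group and C22 bears an aryl ring. In the flat form of case C C17 lines up with C19, and C22 with N24.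

How do the three barriers rank? Energies are gas-phase electronic energy, counted from the starting minimum. The first drawing gives a climb of 4.1 kcal/mol to the saddle point for case A. Each barrier comes from one starting conformer only. The other drawings give a barrier of 13.0 kcal/mol for case C and a 22.7 kcal/mol barrier for case B. From the lowest barrier to the highest the order is case A, case C, case B.

The twist of one ring against the other of case A reads 8° at the saddle, against about 45° before the turn and about 75° after the turn. At the transition state, where C6 of case A meets N2, H3···N2 is down to 2.52 Å. At the transition state the angle between the two ring planes of case B comes to 7°; it is about 85° before the turn and about 70° after the turn. C13-C10 of case B turns as well on the way. On the edge where C11 of case B faces N12, the closest contact at the transition state is H16···H8 at 1.91 Å. The angle between the two ring planes of case C moves from about 55° through 3° in the transition structure to about 60°. C22-C25 of case C turns as well on the way. Where C17 of case C passes C19, H21···H19 closes to 2.01 Å at the saddle. The molecules differ in more than the groups next to the axis. Counted from the start, the final form of case A is 1.2 kcal/mol higher, and the end of case B lies at 0.4 kcal/mol against the start, which counts as level. One saddle point was computed for each molecule, and others may exist. The step of case C ends 2.3 kcal/mol above its start. The potential imitates ωB97M-V with def2-TZVPD.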